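Let us start with what you can read off the drawing of `C=[C:6](C)[C:5](N)(N)/[CH:9]=[CH:4]\[CH3:3]`. C5 is a quaternary carbon. It carries two amino groups, the isopropenyl group through C6, and a propenyl chain through C9. That chain runs from C9 across a cis double bond to C4 and on to the methyl carbon C3, which bears H3. C6 itself carries a methyl group and a methylene end.

Which bonds must change? The products `[CH2:3]=[CH:4][CH:9]=[C:5](N)N` and `C=[CH:6]C` tell you. C6-H3 forms. C3-H3 breaks, and C5-C6 breaks as well. Along the chain, C3-C4 rises to a double bond, C9-C4 drops to a single bond, and C5-C9 rises to a double bond. Count the reacting atoms round, C3, C4, C9, C5, C6 and H3, and you have the ring of six atoms at the transition state.

What would you expect with no computer at hand? A forecaster who saw only the structures had a go. The forecaster reasoned that the two amino groups on C5 would feed the growing C5-C9 double bond and would loosen C5-C6. The forecaster thought that the cis chain would already place C3 near C6. It reasoned that a fragmentation reorganising a bond to hydrogen and a bond between carbons without a catalyst should be costly, but that the amino groups and the new conjugation should trim the cost. On the hydrogen, the forecaster pictured C3-H3 stretching first, and it expected C6-H3 to grow almost alongside that cleavage. The forecaster argued that both events would pass through one saddle with no intermediate, so the path should run in a single stage. It expected the transition state to sit midway.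

Now follow the path itself. Two conventions before any number: charges are IAO charges and bond orders are Wiberg bond orders in the IAO basis; and the level is B3LYP-D3(BJ)/def2-SVP in the gas phase and the energies are given in electronic energy, unless something else is named; a barrier is counted from the minimum at the reactant end of the path.

Where do the three reacting bonds stand near the reactant end? Keep your eye on the distance from H3 to C6 and on the bond from C5 to C6: 5% into the stretch of the path in which the bonds change, the electronic energy at B3LYP-D3(BJ)/def2-SVP in the gas phase stands at 17.2 kcal/mol above the minimum at the reactant end of the path; C6-H3 is 2.08 Å long (bond order 0.03), C3-H3 is 1.10 Å long (0.92), C5-C6 is 1.81 Å long (0.82).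

How high is the top? The path's own summit corresponds to a barrier of 50.2 kcal/mol in electronic energy above the minimum at the reactant end of the path at B3LYP-D3(BJ)/def2-SVP in the gas phase. On the same geometries, the second level yields a barrier of 60.6 kcal/mol in electronic energy above the minimum at the reactant end of the path at ωB97M-V/def2-TZVP//B3LYP-D3(BJ)/def2-SVP in the gas phase. Set against the first of these, the blind forecast of 33.0 kcal/mol for the barrier in electronic energy above the minimum at the reactant end of the path at B3LYP-D3(BJ)/def2-SVP in the gas phase came out 17.2 kcal/mol too low.

Where on the path is that summit? In the calculation, the transition state lies at 61% of the stretch of the path in which the bonds change. The blind forecast that the transition state would be central holds: judged by how far the bond changes have come, the transition state is central.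

And the hydrogen at that point, how is it shared between its two carbons? There C3-H3 and C6-H3 are about equally far along at the transition state. As for the sequence of these two bonds, the blind forecast that C3-H3 would change before C6-H3 along the path stays open: the calculation does not settle it.

Does the path pause anywhere on the way? The forecast that the path would run in one stage holds: along the path the bonds change in one stage.

Finally look at the product end, where H3 belongs to the propene fragment and the two fragments separate: 98% into the stretch of the path in which the bonds change, the electronic energy at B3LYP-D3(BJ)/def2-SVP in the gas phase stands at 23.2 kcal/mol above the minimum at the reactant end of the path; C6-H3 is 1.07 Å long (bond order 0.88), C3-H3 is 1.86 Å long (0.05), C5-C6 is 2.57 Å long (0.04).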